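`C1C2C(COc3c(c(OC[CH:5]=[CH2:7])[c:8]c(C(CCCCCC)(C)C)c3)C=2C[C@@H](C)C1)(C)C`

I take C5-C8 and C7-C5 in this drawing: `C1C2C(COc3c(c(OC[CH:5]=[CH2:7])[c:8]c(C(CCCCCC)(C)C)c3)C=2C[C@@H](C)C1)(C)C>>C(CCCC(c1cc2OCC(C)(C3CC[C@H](C)CC=3c2c2OC[C@@H:5]([c:8]12)[CH2:7])C)(C)C)CC`. C5-C8 has to form. No bond has to break. C7-C5 is a double bond in the reactant and becomes a single bond in the product. The change drawn is a closure of a five-membered ring by an aryl radical onto an allyl group.

Now the neighbours. C8 is the ring carbon with the open valence. It stands between the carbon that bears the oxygen of the allyl group and the carbon that bears the branched alkyl chain. C5 is the inner alkene carbon, joined to the methylene next to that oxygen. C7 is the terminal methylene. The new ring holds C8, C5, that methylene, the oxygen and the aryl carbon bonded to it. In the product, C7 sits outside this ring as a methylene radical on C5.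

I have two questions about the transition state. How close are C5 and C8? How long is C7-C5? The calculation shows C5-C8 of length 2.29 Å at the saddle, beside C7-C5 at 1.35 Å in the transition state. Against that I set a C7-C5 distance of 1.32 Å at the reactant end of the path. The closed ring shows C5-C8 of length 1.53 Å at the path's product end, next to a C7-C5 distance of 1.49 Å at the end of the path.

I turn to the energy. How high does the barrier lie, and where does the step finish? For the energies, gas-phase free energy (298 K and 1 atm, low modes after Grimme) is meant, counted from the reactant-side minimum. Both geometries and energies come from OrbMol v2, which is a neural network potential. The computation shows a 5.0 kcal/mol barrier. The step comes out with a -28.5 kcal/mol reaction energy, from the first minimum to the last. The path was traced from one starting conformer. The potential imitates ωB97M-V/def2-TZVPD.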